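A: On seeing `C[C:1](C)([CH:5]=O)[C@@H:6](N)[CH:7]=O`, the forecaster thought of a four-centre fragmentation. The chain runs C5, C1, C6, C7. C1-C5 breaks, C6-C7 breaks, and the two aldehyde carbons join as C5-C7 forms. What leaves is `O=CC=O`, and what stays is `CC(C)=CN`.

B: And the reacting atoms close a ring of four atoms at the transition state. What did the forecaster make of that ring?

A: The forecaster pictured a thermal elimination of the orbital-forbidden kind, which should cost a great deal whatever the substituents. It reasoned that the amino group on C6 could push electrons toward C1-C6 and help expel C7. It thought the joining of two acyl-type carbons would be unfavourable in itself.

B: Which bond was expected to stretch furthest?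

A: The forecaster argued that the two methyl groups on C1 should weaken C1-C5, so that this bond would stretch ahead. The new C5-C7 bond was expected to be still long, neither made nor absent. With forming and breaking bonds pictured at about the middle of their change, the forecaster concluded that the transition state would be central.

B: Then the geometry. Where do the aldehyde carbons stand at the saddle point?

A: The optimised structure has C5-C7 at 1.80 Å at the transition state, against C5-C7 at 1.51 Å at the product end of the path. On that distance: the blind forecast of 1.95 Å for C5-C7 at the transition state was 0.15 Å too long, which counts as a hit.

B: And the bond at the carbon with the two methyl groups?

A: It starts with C1-C5 at 1.53 Å at the reactant end of the path, and the saddle point shows C1-C5 at 1.60 Å at the transition state. The forecast of 2.15 Å for C1-C5 was 0.55 Å too long.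

B: That leaves the other breaking bond.

A: In the calculation, C6-C7 at the transition state, 2.29 Å, is longer than C1-C5, 1.60 Å. The guess that C1-C5 would stretch ahead does not hold.

B: Lengths are one measure. How far has each bond come in bond order?

A: A word on the measure: the bond orders are of Wiberg's kind, in the IAO basis and the charges are IAO charges, at B3LYP-D3(BJ)/def2-SVP. By it, C6-C7 stands at 84% of its change in bond order at the transition state, while C1-C5 stands at 16% of its change in bond order. For the new bond, C5-C7 stands at 61% of its change in bond order.

B: What about the sequence on the way?

A: Along the path C6-C7 changes before C1-C5, and along the path C1-C5 lags behind C5-C7. Even so, the path runs in one stage.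

B: And the bonds averaged?

A: On average the three forming and breaking bonds stand at 53% of their change in bond order at the transition state. As to where the saddle point lies, the blind forecast that the transition state would be central holds: the saddle point is central.

B: Now the energy. How is it counted?

A: The convention is this: barriers are counted from the minimum at the reactant end of the path; unless something else is named they are given in electronic energy, in the gas phase, at ωB97M-V/def2-TZVP//B3LYP-D3(BJ)/def2-SVP. The two product fragments lie at a reaction energy of 19.8 kcal/mol in electronic energy between the minima at the two ends of the path at ωB97M-V/def2-TZVP//B3LYP-D3(BJ)/def2-SVP in the gas phase.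

B: How high is the climb to the four-atom ring?

A: The calculation finds a barrier in electronic energy above the minimum at the reactant end of the path at ωB97M-V/def2-TZVP//B3LYP-D3(BJ)/def2-SVP in the gas phase that comes to 60.2 kcal/mol. The blind forecast of 62.0 kcal/mol for the barrier in electronic energy above the minimum at the reactant end of the path at ωB97M-V/def2-TZVP//B3LYP-D3(BJ)/def2-SVP in the gas phase was 1.8 kcal/mol too high, which counts as a hit.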